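I look at the step as drawn: `c12cc(F)c(Sc3ccccc3)cc1c([c:5](c([nH]2)-c1ccccc1)[O-:6])=O.C[CH2:3][Br:2]>>c1ccc(cc1)Sc1cc2c(cc1F)[nH]c([c:5](c2=O)[O:6][CH2:3]C)-c1ccccc1.[Br-:2]`. O6 bears the negative charge and sits on C5. C5 is a ring carbon between the ring carbonyl carbon and the carbon that bears the phenyl group. C3 is a methylene carbon that carries a methyl group and Br2. So O6-C3 forms and C3-Br2 breaks.

What happens here is a displacement of halide from an alkyl halide by an aryloxide.

What is open? How high is the barrier of this step? Which kind of energy does that number belong to? From where is it counted? I take these in turn.

For what comes, the zero is the separated molecules, with gas-phase electronic energy, where nothing else is named. Behind both geometries and energies stands a neural network potential named OrbMol v2.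

I begin with the bare electronic energy. The step has a barrier of 5.7 kcal/mol above the isolated molecules, in electronic energy. One initial conformer lies behind the barrier.

Next comes free energy, with its low modes. The treatment after Grimme places each vibration's entropy between that of a harmonic oscillator and that of a free rotor, closer to the rotor the softer the vibration, and keeps zero-point energy and enthalpy harmonic. In free energy (1 atm, 298 K, low modes after Grimme), the barrier from the separated molecules lies 12.6 kcal/mol above its value in electronic energy. For the step I now write a barrier of 18.3 kcal/mol above the separated molecules, in free energy.

Now the zero. From where else can I count this same saddle point? The substrate and the bromoethane give two zeros: apart, or joined in one minimum. Counting from the partners' complex instead of the isolated molecules puts 10.9 kcal/mol on the electronic barrier. The same saddle point then carries a barrier of 16.6 kcal/mol above the partners' complex, in electronic energy. Beside it stands a barrier of 16.6 kcal/mol above the complex of the two partners, in free energy. The potential approximates ωB97M-V in def2-TZVPD.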